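Question: for the step `O=[c:7]1[o:3][n:9][c:4]([CH2:5]c2ccc(-c3cccc(F)c3)cc2)[o:8]1>>O=[C:7]=[O:3].Fc1cccc(-c2ccc([CH2:5][N:9]=[C:4]=[O:8])cc2)c1`, how high is the barrier and what does the transition state look like?

The forecaster had the structures, the bonds that change, the level and the medium in front of it, and it had no number of the calculation. The step drawn here, read from left to right, is a loss of carbon dioxide from a dioxazolone to an isocyanate (the Lossen type).

The reactant holds a five-membered ring of C7, O3, N9, C4 and O8. C7 carries an exocyclic oxygen and stands between the ring oxygens O3 and O8. The only ring bond between two heteroatoms is N9-O3. C4 carries the methylene carbon C5, which leads on to two linked benzene rings, the outer one bearing fluorine. On the product side, C7 keeps O3 and its exocyclic oxygen as carbon dioxide, while C5 sits on N9 in the isocyanate, with N9 joined to C4 and C4 joined to O8. Three bonds break, C5-C4, N9-O3 and C7-O8, and one forms, C5-N9. O3-C7 and C4-O8 rise to double bonds.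

The forecaster judged N9-O3 to be the weakest link in the ring. It reasoned that the ring opening would come first and would set the barrier, helped by the stabilisation from forming carbon dioxide. It expected N9-O3 to be partly broken at the saddle point. C7-O8 should be stretched less, with the straightening of carbon dioxide only starting to help. The migration of C5 from C4 to N9 was thought to follow readily once nitrogen had lost its oxygen. At the saddle point C5-C4 should be essentially intact, and C5-N9 should still be long. The forecaster concluded that the transition state would be early, with the migration hardly begun and the breaking bonds only partway along. The barrier should come from stretching both N9-O3 and C7-O8 ahead of any payoff from carbon dioxide. The forecaster expected the benzyl group to help slightly by donating into the nitrogen.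

Now the calculation. The path runs in one stage, through a saddle point with a single imaginary frequency of 417i cm-1.

Where do the ring bonds stand at that point? The calculation has N9-O3 measuring 1.41 Å at the reactant end of the path, and then N9-O3 measuring 1.93 Å at the transition state. The forecast of 1.95 Å for N9-O3 is 0.02 Å longer than the calculated value and counts as a hit. The other ring bond appears in the computed path with C7-O8 measuring 1.39 Å at the reactant end of the path, and then C7-O8 measuring 2.16 Å at the transition state. The forecast of 1.70 Å for C7-O8 is 0.46 Å shorter than the calculated value.

What happens at the migrating carbon? The optimised structures have C5-C4 measuring 1.49 Å at the reactant end of the path, and then C5-C4 measuring 1.58 Å at the transition state. The new bond shows C5-N9 measuring 2.24 Å, and then C5-N9 measuring 1.45 Å at the product end of the path.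

The charges are IAO charges and the bond orders are of Wiberg's kind, in the IAO basis, at B3LYP-D3(BJ)/def2-SVP. The oxygen that ends in the isocyanate has O8 with a charge of -0.30 e at the reactant end of the path, and then O8 with a charge of -0.48 e at the transition state. The oxygen that ends in carbon dioxide has O3 with a charge of -0.22 e at the reactant end of the path, and then O3 with a charge of -0.30 e at the transition state.

How far has each bond come? The bond order of C7-O8 at the transition state, 0.18, is smaller than that of N9-O3, 0.35, and the bond order of N9-O3 at the transition state, 0.35, is smaller than that of C5-C4, 0.80. Of the bonds drawn double in the products, the saddle point has C4-O8 with a bond order of 1.51 at the transition state and O3-C7 with a bond order of 1.68. N9-O3 makes up 46% of the stretching of the four forming and breaking bonds in the imaginary mode, and C7-O8 makes up 39% of the stretching of the four forming and breaking bonds in the imaginary mode. N9-O3 stands at 64% of its change in bond order at the transition state, and C7-O8 stands at 81% of its change in bond order. C5-C4 stands at 21% of its change in bond order, and C5-N9 stands at 12% of its change in bond order. On average the four forming and breaking bonds stand at 45% of their change in bond order, with a synchronicity of 0.58 at the transition state. The blind forecast that the transition state would be early does not hold: the saddle point is central.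

What remains is the energy. Energies are given in free energy (low modes after Grimme, 1 M) at ωB97M-V/def2-TZVP//B3LYP-D3(BJ)/def2-SVP in the gas phase, unless something else is named, and a barrier is counted from the minimum at the reactant end of the path. For the whole step the calculation has a reaction energy of -43.5 kcal/mol in free energy (low modes after Grimme, 1 M) between the minima at the two ends of the path at ωB97M-V/def2-TZVP//B3LYP-D3(BJ)/def2-SVP in the gas phase. On the way the reactant has to pass a 38.2 kcal/mol barrier in free energy (low modes after Grimme, 1 M) above the minimum at the reactant end of the path at ωB97M-V/def2-TZVP//B3LYP-D3(BJ)/def2-SVP in the gas phase. The blind forecast of 31.0 kcal/mol for the barrier in free energy (low modes after Grimme, 1 M) above the minimum at the reactant end of the path at ωB97M-V/def2-TZVP//B3LYP-D3(BJ)/def2-SVP in the gas phase lies 7.2 kcal/mol under the calculated value.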